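On seeing `FC(F)(F)[C:8]1=[CH:4][C@H:1]([SiH3:5])[CH:3]=[CH:7]1>>FC(F)(F)[C:8]1=[CH:7][C@@H:3]([SiH3:5])[CH:1]=[CH:4]1`, the forecaster thought of a silyl group ready to travel around its ring. Before we follow that thought, read the drawing with me. You have a five-membered ring with one saturated carbon, C1, and that carbon carries the silyl group through Si5. The trifluoromethyl group stands on C8. What changes? Si5 leaves C1 and attaches to its ring neighbour C3. C1-C4 and C7-C8 each rise to a double bond, and C3-C7 and C8-C4 each drop to a single bond. As drawn, from left to right, this step is a [1,5]-sigmatropic shift of a silyl group around a cyclopentadiene ring.

Now put yourself in the forecaster's place, with no number in hand. What should the barrier look like? The forecaster reasoned that a large, polarizable silicon could form long bonds and bridge two ring carbons at once. The ring should then carry negative charge, and the silicon should carry some positive charge. The forecaster argued that the trifluoromethyl group would stabilize that ring charge and nudge the barrier down slightly. The shift should be an easy one.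

And the two silicon contacts? Both should be stretched beyond a normal single bond. The forecaster judged the two minima nearly equal in energy, and it inferred that the transition state would lie almost midway along the path. Silicon should sit roughly equidistant from C1 and C3. The forecaster reasoned that the product side would be marginally favoured through the trifluoromethyl group's conjugation across the new diene, but that was a mistake: the two sides are mirror images, with the group in the same position on each diene. From that premise the forecaster inferred that the contact to C1 should be marginally the longer of the two, which runs Hammond's postulate backwards: a favoured product would imply an earlier saddle point, with that contact the shorter. What about the look of the saddle point as a whole? The forecaster concluded that it would be central.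

Now open the calculation. How high is the climb? What follows is free energy (harmonic, 1 atm) at ωB97M-V/def2-TZVP on geometries from B3LYP-D3(BJ)/def2-SVP in the gas phase wherever nothing else is named, with each barrier counted from the minimum at the reactant end of the path. For this ring shift the calculation gives a barrier of 12.9 kcal/mol in free energy (harmonic, 1 atm) above the minimum at the reactant end of the path at ωB97M-V/def2-TZVP//B3LYP-D3(BJ)/def2-SVP in the gas phase. The blind forecast of 14.0 kcal/mol for the barrier in free energy (harmonic, 1 atm) above the minimum at the reactant end of the path at ωB97M-V/def2-TZVP//B3LYP-D3(BJ)/def2-SVP in the gas phase came out 1.1 kcal/mol too high, which counts as a hit. The saddle point has a single imaginary frequency of 352i cm-1, and the path has a single stage. Next comes a 0.0 kcal/mol reaction energy in free energy (harmonic, 1 atm) between the minima at the two ends of the path at ωB97M-V/def2-TZVP//B3LYP-D3(BJ)/def2-SVP in the gas phase.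

Where does that leave the silicon? Start with the bond to C1. The optimised structure has Si5-C1 measuring 1.93 Å at the reactant end of the path. Moving on, you meet Si5-C1 measuring 2.17 Å at the transition state. The forecast of 2.22 Å for Si5-C1 came out 0.05 Å too long, which counts as a hit.

Now take the bond to C3, and read it from the other end. The computed product has Si5-C3 measuring 1.93 Å at the product end of the path. Step back along the path and you reach Si5-C3 measuring 2.16 Å at the transition state. The forecast of 2.20 Å for Si5-C3 came out 0.04 Å too long, which counts as a hit. Put the two side by side. Si5-C3 at the transition state, 2.16 Å, and Si5-C1, 2.17 Å, are about the same.

Lengths are one measure, and electrons give you another. Bond orders are Wiberg bond orders in the IAO basis and charges are IAO charges, at B3LYP-D3(BJ)/def2-SVP. How far have the two silicon bonds come? The calculation assigns Si5-C3 with a bond order of 0.42 at the transition state and Si5-C1 with a bond order of 0.42. Around the ring you find C1-C4 with a bond order of 1.35 and C3-C7 with a bond order of 1.35. The other pair of ring bonds shows C7-C8 with a bond order of 1.41 and C8-C4 with a bond order of 1.41. Si5-C3 has covered 50% of the way to its product bond order, and Si5-C1 has covered 50% of the way to its product bond order. The two silicon bonds give a synchronicity of 1.00 at the transition state. And the motion across the barrier? Of the stretching of the two forming and breaking bonds in the imaginary mode, Si5-C3 makes up 50%, and of the stretching of the two forming and breaking bonds in the imaginary mode, Si5-C1 makes up 50%. The blind forecast that the transition state would be central holds: the saddle point is central.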